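`C[SiH:9](C)[O:1]/[CH:3]=[CH:5]\[C:4](C(F)F)=[O:6]`

O6-Si9 and O1-Si9 are the two bonds to be made and broken in `C[SiH:9](C)[O:1]/[CH:3]=[CH:5]\[C:4](C(F)F)=[O:6]>>C[SiH:9](C)[O:6]/[C:4](C(F)F)=[CH:5]\[CH:3]=[O:1]`. As drawn, from left to right, this step is a 1,5-shift of a silyl group between the two oxygens of a silyl enol ether of a 1,3-dicarbonyl compound.

The reactant is a silyl enol ether and a ketone in one molecule. Its silicon atom, Si9, carries two methyl groups and one hydrogen, and its fourth bond runs to O1. O1 is joined to C3, which bears one hydrogen and is double-bonded to C5. C5 also bears one hydrogen and is joined by a single bond to C4, the carbonyl carbon. C4 is double-bonded to O6 and carries a difluoromethyl group as its remaining substituent. Across the C3-C5 double bond, as drawn, O1 and C4 stand cis to each other. The reacting atoms make up an open chain of five, O1, C3, C5, C4 and O6, with Si9 on O1 at one end; O6, at the other end, is the carbonyl oxygen and bears no silicon.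

The O6-Si9 bond forms and the O1-Si9 bond breaks. In the same step, C4-C5 rises to a double bond, C3-O1 rises to a double bond, O6-C4 drops to a single bond and C5-C3 drops to a single bond. The two methyl groups, the hydrogen on silicon and the difluoromethyl group stay on the atoms that carry them.

The product is again a silyl enol ether: Si9 is on O6, C4 bears the new double bond to C5, and C3, with its hydrogen, is now an aldehyde carbon with O1 as its carbonyl oxygen. Across the new double bond, as drawn, O6 and C3 stand cis to each other.

Counted from the reactant at its lowest located minimum: electronic energies, gas phase, geometries from B3LYP-D3(BJ)/def2-SVP throughout. This step's barrier reads 9.6 kcal/mol at B3LYP-D3(BJ)/def2-SVP and 11.1 kcal/mol at B3LYP-D3(BJ)/def2-TZVP, a move by +1.5 kcal/mol. For that change the class's median is +0.8 kcal/mol over 49 steps computed alike; eight of ten lie between +0.2 kcal/mol and +1.5 kcal/mol; this step lies at the upper edge of that span. What to allow for on a next step of this class computed alike: 0.7 kcal/mol around the barrier at B3LYP-D3(BJ)/def2-SVP with the class's median added, as in eight of ten or more of these steps. Held against this step: the sum, 10.4 kcal/mol, lies 0.7 kcal/mol from the barrier at B3LYP-D3(BJ)/def2-TZVP, 11.1 kcal/mol: inside the allowance.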